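On seeing the two structures, the forecaster thought of a single coupled event. The step is drawn as `[CH3:8][OH:4].C/[N:6]=[CH:7]/c1ccoc1>>[CH2:8]=[O:4].C[NH:6][CH2:7]c1ccoc1`. As drawn, from left to right, this step is an uncatalysed transfer of two hydrogens from an alcohol to an imine. Partner A is `[CH3:8][OH:4]`, which bears H8, O4, H4 and C8, and partner B is `C/[N:6]=[CH:7]/c1ccoc1`, which bears N6 and C7. H8 moves from C8 to C7 and H4 moves from O4 to N6. C8-O4 rises to a double bond and C7-N6 drops to a single bond.

Where should the transition state lie? The forecaster reasoned that the cost of oxidising one partner and the gain of saturating the other would roughly cancel. It concluded that a path with so little driving force should have a central transition state.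

How high should the barrier be? The forecaster argued that a carbon-hydrogen bond would have to break, and mistook its carbon for an unactivated one, though C8 is activated by the oxygen it bears. It reasoned that the incoming hydrogen would add to a carbon stabilised by the furyl ring and the methyl-bearing nitrogen. The forecaster judged that nothing in the step would act as a catalyst. From these costs the forecaster inferred a figure for the barrier.

What should the bonds to H4 look like? The forecaster thought N6 a good proton acceptor. That proton half should run slightly ahead of the other hydrogen, and H4-N6 should be somewhat shorter than O4-H4. Both bonds would be stretched well beyond normal lengths.

Now the bonds to H4 in the calculation. The calculation has O4-H4 measuring 0.99 Å at the reactant end of the path, then O4-H4 measuring 1.47 Å at the transition state. The forecast of 1.24 Å for O4-H4 came out 0.23 Å too short. On the receiving side, the computed path holds H4-N6 measuring 1.02 Å at the product end of the path and H4-N6 measuring 1.10 Å at the transition state. The forecast of 1.22 Å for H4-N6 came out 0.12 Å too long.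

And the hydrogen on the other side? H8 is bonded to C8 at the start of the path and to C7 at its end. The computed geometries give H8-C8 measuring 1.11 Å at the reactant end of the path and H8-C8 measuring 1.29 Å at the transition state. The bond to C7 shows H8-C7 measuring 1.53 Å and H8-C7 measuring 1.12 Å at the product end of the path.

The bond orders are of Wiberg's kind, in the IAO basis and the charges are IAO charges, at B3LYP-D3(BJ)/def2-SVP. How far has each bond come at the transition state? For the two bonds to H4, O4-H4 stands at 74% of its change in bond order at the transition state, and H4-N6 stands at 72% of its change in bond order. For the two bonds to H8, H8-C8 stands at 40% of its change in bond order, and H8-C7 stands at 36% of its change in bond order. The four forming and breaking bonds have made 55% of their change in bond order on average. The blind forecast that the transition state would be central holds: the saddle point is central.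

Which changes come along the path? As for the sequence, along the path H4-N6 changes before H8-C7, and along the path H4-N6 changes before H8-C8. Along the path the bonds change in one stage. The two bonds between heavy atoms stand with C8-O4 with a bond order of 1.36 at the transition state and C7-N6 with a bond order of 1.34.

How much charge crosses between the partners? Partner A has taken up 0.03 e of charge at the transition state, and partner B has given up 0.03 e of charge at the transition state.

Which orbital pair lies closer in energy? The gap from the HOMO of partner B to the LUMO of partner A at B3LYP-D3(BJ)/def2-SVP, 7.7 eV, is larger than the gap from the HOMO of partner A to the LUMO of partner B at B3LYP-D3(BJ)/def2-SVP, 6.3 eV.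

What does the step cost? The level is ωB97M-V/def2-TZVP//B3LYP-D3(BJ)/def2-SVP in the gas phase and the energies are given in electronic energy with zero-point energy, unless something else is named; a barrier is counted from the separated molecules. The two sides of the reaction stand apart by a 3.3 kcal/mol reaction energy in electronic energy with zero-point energy between the separate, relaxed molecules of the two sides at ωB97M-V/def2-TZVP//B3LYP-D3(BJ)/def2-SVP in the gas phase. Each partner must be distorted on the way up. The electronic distortion energy of partner A at B3LYP-D3(BJ)/def2-SVP in the gas phase, 77.2 kcal/mol, is larger than that of partner B, 11.9 kcal/mol. Once distorted, the two partners meet with an electronic interaction energy of -67.4 kcal/mol between the two distorted partners at the transition state at B3LYP-D3(BJ)/def2-SVP in the gas phase. A first figure for the climb is a 21.6 kcal/mol barrier in electronic energy above the separated molecules at B3LYP-D3(BJ)/def2-SVP in the gas phase. The final figure is a 30.4 kcal/mol barrier in electronic energy with zero-point energy above the separated molecules at ωB97M-V/def2-TZVP//B3LYP-D3(BJ)/def2-SVP in the gas phase. The blind forecast of 39.0 kcal/mol for the barrier in electronic energy with zero-point energy above the separated molecules at ωB97M-V/def2-TZVP//B3LYP-D3(BJ)/def2-SVP in the gas phase came out 8.6 kcal/mol too high.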